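`N=[C:9](N)[NH2:2].C/[CH:6]=[CH:3]\N`

Two bonds have to be made, C6-C9 and C3-N2, and one has to be given up, C9-N2. The partners are `N=[C:9](N)[NH2:2]` and `C/[CH:6]=[CH:3]\N`, and the product is `[H]/N=[C:9](/N)[CH:6](C)[CH:3](N)[NH2:2]`.

What do the drawings say about these atoms? In the first partner C9 carries three nitrogen atoms, one by a double bond and two as amino groups, and N2 is one of these amino nitrogens. In the second partner C6 bears a methyl group, C3 bears an amino group, and a double bond joins the two carbons. In the product C9 is attached to C6, N2 sits on C3, and C3-C6 drops to a single bond. The amino group of N2 has thus moved from C9 to C3, while C9 has taken its place on the neighbouring carbon.

Which atoms take part at the saddle point? C9, N2, C3 and C6 are the reacting atoms, and at the transition state they form a ring of four atoms.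

Three things are open. Do the bonds change as one event, or one by one? Where on the path does the transition state lie? How high is the barrier?

Two conventions are needed for the walk along the path. For the energies, barriers are counted from the complex of the two partners; unless something else is named they are given in electronic energy, in the gas phase, at B3LYP-D3(BJ)/def2-SVP. For the bonds, the bond orders are of Wiberg's kind, in the IAO basis.

Where do the four atoms stand at the reactant end of the stretch? The distances to look at are those between the two carbons that are to be joined, between C3 and the amino nitrogen, and within the partner that gives up this nitrogen. 1% into the stretch of the path in which the bonds change, the electronic energy at B3LYP-D3(BJ)/def2-SVP in the gas phase stands at 24.4 kcal/mol above the complex of the two partners; C6-C9 is 2.48 Å long (bond order 0.06), C3-N2 is 2.63 Å long (0.01), C9-N2 is 1.44 Å long (1.01).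

What is the sequence from there on? For the two bonds that C9 is involved in, along the path C6-C9 changes before C9-N2. For the two new bonds, along the path C6-C9 changes before C3-N2. As to the number of stages, the path has a single stage.

Where does the top of the profile lie? In the calculation, the transition state comes at 55% of the stretch of the path in which the bonds change.

What does the ring look like beyond the top? The thing to look at now is the amino nitrogen, which stands between the carbon it belongs to in the reactant and the carbon that holds it in the product. 74% into the stretch of the path in which the bonds change, the electronic energy at B3LYP-D3(BJ)/def2-SVP in the gas phase stands at 45.5 kcal/mol above the complex of the two partners; C6-C9 is 1.56 Å long (bond order 0.91), C3-N2 is 1.76 Å long (0.74), C9-N2 is 1.81 Å long (0.42).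

How high is the top itself? On the path just followed the calculation gives a 57.8 kcal/mol barrier in electronic energy above the complex of the two partners at B3LYP-D3(BJ)/def2-SVP in the gas phase. A single-point energy on the same geometries yields a 59.0 kcal/mol barrier in electronic energy above the complex of the two partners at ωB97M-V/def2-TZVP//B3LYP-D3(BJ)/def2-SVP in the gas phase.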